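`CNC(=O)[C@H:7]([CH3:6])[N+:2](C)(C)[O-:1]`

The forecaster pictured a single internal elimination with no intermediate. It reasoned that O1 would pull H6 off the methyl carbon C6 as C7-N2 broke. What can be read off the drawing to test that? In `CNC(=O)[C@H:7]([CH3:6])[N+:2](C)(C)[O-:1]` nitrogen N2 carries two methyl groups and the oxide oxygen O1, and C7 carries N2, the methyl carbon C6 and the amide carbonyl. The products are `[CH2:6]=[CH:7]C(=O)NC` and `C[N:2](C)[OH:1]`. H6 must end on O1, and C6-C7 rises to a double bond.

What lay behind the forecaster's figures? The forecaster expected the amide carbonyl on C7 to oppose positive character building on that carbon. It reasoned that the system should therefore resist running far along the C7-N2 coordinate. It expected C7-N2 to be only moderately stretched at the saddle point. The forecaster thought that the transfer of H6 should run somewhat ahead, with H6 already well attached to O1. Conjugation of the emerging double bond with the amide should take some of the cost away. The forecaster judged that H6 would be hard to move from an unactivated methyl carbon. It expected O1 to be only a moderate base. A bent transfer of H6 should add to the barrier. The forecaster concluded that these effects would balance out, and that the transition state would be central.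

Three things now have to be known: how high the climb is, how long the key bonds are at the saddle point, and how far each bond has come there.

How high, then? An energy means nothing until its terms are fixed: what follows is enthalpy at ωB97X-D/def2-TZVP on geometries from B3LYP-D3(BJ)/def2-SVP in the gas phase wherever nothing else is named, with each barrier counted from the reactant at its lowest located minimum. Several functionals can be asked. Keeping the structures of the saddle point and of the minima on both sides as B3LYP-D3(BJ)/def2-SVP gave them, the barrier in enthalpy above the reactant at its lowest located minimum in the gas phase is 18.4 kcal/mol at B3LYP-D3(BJ)/def2-SVP, 22.4 kcal/mol at B3LYP-D3(BJ)/6-31G(d), 20.3 kcal/mol at B3LYP-D3(BJ)/def2-TZVP, 22.2 kcal/mol at PBE0-D3(BJ)/def2-TZVP and 25.7 kcal/mol at ωB97X-D/def2-TZVP. The blind forecast of 27.0 kcal/mol for the barrier in enthalpy above the reactant at its lowest located minimum at ωB97X-D/def2-TZVP//B3LYP-D3(BJ)/def2-SVP in the gas phase came out 1.3 kcal/mol too high, which counts as a hit.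

What does the whole step cost once the products have separated? The calculation arrives at a reaction energy in enthalpy between the separate, relaxed molecules of the two sides at ωB97X-D/def2-TZVP//B3LYP-D3(BJ)/def2-SVP in the gas phase that comes to 10.8 kcal/mol. Does a surrounding medium matter? Going from the gas phase to the SMD (solvation model based on density) continuum model of acetonitrile at B3LYP-D3(BJ)/def2-SVP, in electronic energy, raises the barrier, counted from the reactant at its lowest located minimum, by 2.6 kcal/mol. Going from the gas phase to the SMD (solvation model based on density) continuum model of toluene at B3LYP-D3(BJ)/def2-SVP, in electronic energy, raises the barrier, counted from the reactant at its lowest located minimum, by 1.3 kcal/mol.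

Now the saddle point itself. Take the bond to nitrogen, where the optimised structures have C7-N2 measuring 1.58 Å at the reactant end of the path and C7-N2 measuring 2.16 Å at the transition state. The forecast of 2.02 Å for C7-N2 came out 0.14 Å too short, which counts as a hit.

Next comes the hydrogen. Its old partner shows H6-C6 measuring 1.10 Å at the reactant end of the path and H6-C6 measuring 1.33 Å at the transition state. Its new partner shows H6-O1 measuring 0.98 Å at the product end of the path and H6-O1 measuring 1.27 Å at the transition state. The forecast of 1.28 Å for H6-O1 came out 0.01 Å too long, which counts as a hit. How are these atoms arranged? The saddle point has an angle H6-C6-C7-N2 of -4° at the transition state.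

How far has each bond changed by then? That takes bond orders, and the charges are IAO charges and the bond orders are of Wiberg's kind, in the IAO basis, at B3LYP-D3(BJ)/def2-SVP. The saddle point carries an H6-O1 bond order of 0.41 at the transition state, an H6-C6 bond order of 0.48 and a C7-N2 bond order of 0.35. Beside them stands a C6-C7 bond order of 1.35. Of the two bonds that break, the bond order of H6-C6 at the transition state, 0.48, is larger than that of C7-N2, 0.35.

What of the atoms of the oxide group? O1 carries a charge of -0.70 e on O1 at the reactant end of the path, then a charge of -0.46 e on O1 at the transition state. N2 carries a charge of 0.29 e on N2 at the reactant end of the path, then a charge of 0.12 e on N2 at the transition state.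

One question remains: where on the path does the saddle point stand? H6-O1 has covered 49% of the way to its product bond order. H6-C6 has covered 50% of the way to its product bond order. C7-N2 has covered 60% of the way to its product bond order. By this measure C7-N2 leads, so the guess that the transfer of H6 would run somewhat ahead does not hold. At the transition state, H6-C6 and H6-O1 are about equally far along. On average the three forming and breaking bonds stand at 53% of their change in bond order at the transition state. The blind forecast that the transition state would be central holds: the transition state is central.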